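Which bonds change in this step, and what does it make?

Take the reaction as drawn: `C[CH:4](O)[N:1]=[CH2:6]>>C[C:4](O)=[N+:1]=[CH-:6].[H][H]`

The class of this step gathers steps that start from one molecule, drawn from two public data sets and recomputed at one level, in each of which, as here, a hydrogen-hydrogen bond forms, two carbon-hydrogen bonds break and a carbon-nitrogen single bond becomes a double bond. Membership goes by the changing bonds and by which of them share an atom, not by what else the molecule bears; the largest member has 7 non-hydrogen atoms.

The bonds to be made and broken are these: H6-H4 forms, C6-H6 breaks, C4-H4 breaks, and C4-N1 rises to a double bond. The reactant is one open-chain imine, and its nitrogen, N1, links two carbons. On one side stands C6, a methylene end that is double-bonded to N1 and bears H6 and one further hydrogen. On the other side stands C4, a saturated carbon that is single-bonded to N1 and bears a methyl group, a hydroxyl group and the hydrogen H4. The two hydrogens that react therefore start on two different carbons, each of them attached to N1. Two products come out of the step. One is a hydrogen molecule, made of H6 and H4. In the other, C4 has a double bond to N1 where it held H4; N1, between two double bonds, carries a formal positive charge; and C6 bears one hydrogen and a formal negative charge.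

The two barriers are taken from the minimum at the reactant end of the path; one level serves throughout, B3LYP-D3(BJ)/def2-SVP in the gas phase, for geometries and harmonic frequencies too; in this class one molecule passes through the saddle point. Zero-point energy is what a molecule's vibrations keep at absolute zero; a barrier takes in its change from starting point to saddle point. With zero-point energy the barrier of this step reads 60.2 kcal/mol, in electronic energy 65.6 kcal/mol: they differ by the correction, -5.4 kcal/mol. Over 40 counted steps of the class: a median correction of -6.0 kcal/mol, -6.4 kcal/mol to -5.3 kcal/mol for four in five; this step's correction lies inside that range. With 6.0 kcal/mol taken off, the electronic barrier met the barrier with zero-point energy within 0.7 kcal/mol in at least four of five counted steps; the same serves for a further step of the class. 65.6 kcal/mol less 6.0 kcal/mol leaves 59.6 kcal/mol; computed: 60.2 kcal/mol; the gap, 0.6 kcal/mol, lies inside the margin.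

How often such an estimate holds was counted on some computed cases of the class; for further cases it may hold less often.

On the same geometries the more reliable ωB97M-V/def2-TZVP gives this step an electronic barrier of 73.4 kcal/mol.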